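`C[C:3](=[CH2:9])[C:5](F)=[CH2:7].Fc1c(F)c(F)c(C[CH:6]=[O:1])c(F)c1F`

Look first at what is drawn. The diene is `[CH2:9]=[C:3](C)[C:5](=[CH2:7])F`, and it is the same in both reactions. Its methyl group sits on C3 and its fluorine on C5, and its two methylene ends, C7 and C9, are the atoms that react. The partner is an aldehyde, whose carbon C6 and oxygen O1 are the other two reacting atoms. In the pentafluorophenyl member the aldehyde is `O=CCc1c(F)c(F)c(F)c(F)c1F`; in the fluoro member it is `O=CCF`. Written out with labels, the pentafluorophenyl reaction is `C[C:3](=[CH2:9])[C:5](F)=[CH2:7].Fc1c(F)c(F)c(C[CH:6]=[O:1])c(F)c1F>>C[C:3]1=[C:5](F)[CH2:7][C@H:6](Cc2c(F)c(F)c(F)c(F)c2F)[O:1][CH2:9]1`.

The two bonds that form are C7-C6 and C9-O1, so a ring of six atoms closes with oxygen in it. On the way C6-O1 drops to a single bond, C7-C5 drops to a single bond, C3-C9 drops to a single bond and C5-C3 rises to a double bond.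

The carbon attached to C6 is a methylene in both aldehydes. In one it carries a pentafluorophenyl ring, in the other a single fluorine. The difference therefore lies next to C6, a carbon that gains a bond.

A forecaster guessed the outcome from these structures alone. The forecaster reasoned that a fluorine this close to C6 would pull on the carbonyl harder than a ring held off by a methylene. The forecaster expected the large ring to make attractive contacts with the diene in the endo arrangement. The small fluoromethyl group would offer nothing of the kind. The forecaster judged that these contacts would outweigh the weaker pull. The forecaster concluded that the pentafluorophenyl member would have the lower barrier, and it guessed a size for the gap.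

The level is ωB97M-V/def2-TZVP//B3LYP-D3(BJ)/def2-SVP in the gas phase, the energies are given in electronic energy and a barrier is counted from the separated molecules, unless something else is named. The blind forecast that the pentafluorophenyl member would have the lower barrier does not hold: the barrier in electronic energy above the separated molecules at ωB97M-V/def2-TZVP//B3LYP-D3(BJ)/def2-SVP in the gas phase for the pentafluorophenyl member, 23.8 kcal/mol, is higher than that for the fluoro member, 21.6 kcal/mol. On the margin between the two, the blind forecast of 1.5 kcal/mol for the gap by which the pentafluorophenyl member would lie below the other, both barriers taken in electronic energy above the separated molecules at ωB97M-V/def2-TZVP//B3LYP-D3(BJ)/def2-SVP in the gas phase, came out 3.7 kcal/mol too large. Between the two members, the barrier in electronic energy above the separated molecules at ωB97M-V/def2-TZVP//B3LYP-D3(BJ)/def2-SVP in the gas phase of the pentafluorophenyl member lies 2.2 kcal/mol above that of the fluoro member.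

Now the transition states. The calculation has an endo one for each member, with the reacting atoms in a ring of six atoms. The changed carbon is bonded to C6. The bond to ask about next is C7-C6, then C9-O1. By bond order is meant the Wiberg bond order in the IAO basis, by charge the IAO charge, at B3LYP-D3(BJ)/def2-SVP. How far has each bond come? At the transition state of the pentafluorophenyl member, C9-O1 is less advanced than C7-C6, and at the transition state of the fluoro member, C7-C6 is further along than C9-O1. Set the two members side by side, and the two members are about the same in the share of its change in bond order that C7-C6 has made, the share of its change in bond order that C9-O1 has made, the charge on C7, the charge on C9, the charge on C6 and the charge on O1, all at the transition state. As for the place on the path, the transition state is central in both members.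

At the end of the step, with the ring closed, the reaction energy in electronic energy between the separate, relaxed molecules of the two sides at ωB97M-V/def2-TZVP//B3LYP-D3(BJ)/def2-SVP in the gas phase for the fluoro member, -30.3 kcal/mol, and that for the pentafluorophenyl member, -29.6 kcal/mol, are about the same. Last of all, the barrier in electronic energy above the separated molecules at B3LYP-D3(BJ)/def2-SVP in the gas phase for the pentafluorophenyl member, 17.1 kcal/mol, is higher than that for the fluoro member, 15.2 kcal/mol.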